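In `C/[N:6]=[CH:7]/C.C[NH:9][CH2:4]C>>C[N:6]([C@H:7](C)[NH:9]C)[CH2:4]C`, N9-C7 and C4-N6 have to be made and C4-N9 has to be broken: how high is the barrier, and what margin do I keep on a further step of this class?

In this step, as in every member of its class, two carbon-nitrogen bonds form, a carbon-nitrogen bond breaks and a carbon-nitrogen double bond becomes a single bond; the members are steps that start from two molecules, all from a public data set and recomputed here. Of a structure only the changing bonds, and which of them have an atom in common, decide on membership; 10 non-hydrogen atoms is the largest member's size.

Take the two molecules in turn. One, `C/[CH:7]=[N:6]/C`, is an imine: N6 carries a methyl group and is double-bonded to C7, and C7 carries a methyl group and a hydrogen. The other, `C[CH2:4][NH:9]C`, is a secondary amine: N9 carries a methyl group, a hydrogen and an ethyl group, and the methylene end of that ethyl group is C4. C4-N9 breaks and the new bond C4-N6 forms at the imine nitrogen. The new bond N9-C7 forms at the imine carbon, and C7-N6 drops to a single bond. At the saddle point the reacting atoms form a ring of four atoms: N6, C7, N9 and C4. In the product, `C[CH2:4][N:6](C)[C@H:7](C)[NH:9]C`, N6 bears the ethyl group through C4, and C7, a stereocentre as drawn, bears N9.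

The two barriers are taken from the separated molecules; one level serves throughout, B3LYP-D3(BJ)/def2-SVP in the gas phase, for geometries and harmonic frequencies too; in this class two molecules meet at the saddle point. The zero-point energy is the vibrational energy left at absolute zero; the saddle point's share less the starting point's is added to the electronic barrier. This step's barrier goes from 67.0 kcal/mol in electronic energy to 67.2 kcal/mol with zero-point energy: by +0.2 kcal/mol. In the 102 steps counted for this class the median correction is +1.2 kcal/mol, four in five from +0.1 kcal/mol to +1.9 kcal/mol; this step's correction lies inside that range. With 1.2 kcal/mol added, the electronic barrier met the barrier with zero-point energy within 1.1 kcal/mol in at least four of five counted steps; the same serves for a further step of the class. 67.0 kcal/mol plus 1.2 kcal/mol makes 68.2 kcal/mol; computed: 67.2 kcal/mol; the gap, 1.0 kcal/mol, lies inside the margin.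

How often such an estimate holds was counted on some computed cases of the class; for further cases it may hold less often.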